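`COC(=O)[N:2]=[N+:8]=[N-:7].COC[C:1]#[C:5]C`

Before any number, what do the drawings settle? One azide serves all five members, `COC(=O)[N:2]=[N+:8]=[N-:7]`. The ester group sits on N2, at one end of the azide chain, with N8 in the middle and N7 at the other end. The alkyne partner carries a methyl group on C5 in every member, and the group that varies stands on C1. The methoxymethyl member, drawn with its labels, is `COC(=O)[N:2]=[N+:8]=[N-:7].COC[C:1]#[C:5]C>>COC[c:1]1[n:2](C(=O)OC)[n:8][n:7][c:5]1C`. Two bonds form, N2-C1 and N7-C5, and the product as drawn holds a ring of five atoms: N2, N8, N7, C5 and C1.

What exactly differs at C1? Three kinds of attachment can be read off. In the methoxy member, `C[C:5]#[C:1]OC`, an oxygen is bonded directly to C1. In the trifluoromethyl member, `C[C:5]#[C:1]C(F)(F)F`, C1 bears a carbon with three fluorines. The ethyl, hydroxymethyl and methoxymethyl members, `C[C:5]#[C:1]CC`, `C[C:5]#[C:1]CO` and `C[C:5]#[C:1]COC`, all place a carbon with two hydrogens on C1; the next atom out is a carbon in the ethyl member and an oxygen in the other two.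

What could anyone say from these drawings alone? The forecaster reasoned that the ester group left this azide poor in electrons. It reasoned that a donor directly on the triple bond should give the strongest acceleration, and that the methoxy member would have the lowest barrier. The forecaster thought that the trifluoromethyl group would pull density out of the alkyne, but that it would also make C1 a good site for N2 (probably a mistake, as this group usually makes the far carbon, C5, the more electrophilic one) and make the alkyne cheap to bend. It judged that this member would come second. The forecaster expected only small inductive effects from the hydroxymethyl and methoxymethyl groups. It reasoned that the hydroxyl could reach the carbonyl oxygen of the ester in a weak contact, and that this would put the hydroxymethyl member before the methoxymethyl member. The forecaster expected the highest barrier from the ethyl member, a plain alkyl case with no polarisation and no extra contact.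

That is an argument, and it needs testing against energies. What has to be known at this point is how they are counted: energies are given in electronic energy at ωB97M-V/def2-TZVP//B3LYP-D3(BJ)/def2-SVP in the gas phase and a barrier is counted from the separated molecules, unless something else is named. The blind forecast that the barriers would rise in the order the methoxy member, the trifluoromethyl member, the hydroxymethyl member, the methoxymethyl member and the ethyl member does not hold: in rising order of the barrier in electronic energy above the separated molecules at ωB97M-V/def2-TZVP//B3LYP-D3(BJ)/def2-SVP in the gas phase: the hydroxymethyl member, 16.3 kcal/mol, and the methoxy member, 17.3 kcal/mol, about the same; the methoxymethyl member, 20.3 kcal/mol, and the ethyl member, 21.1 kcal/mol, and the trifluoromethyl member, 21.2 kcal/mol, about the same. For these five alkynes the calculation gives a range of 4.9 kcal/mol between the lowest and the highest value of the barrier in electronic energy above the separated molecules at ωB97M-V/def2-TZVP//B3LYP-D3(BJ)/def2-SVP in the gas phase in the series.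

A list of barriers still leaves open what changes along with them. The reaction energy is the first candidate to test. Over the five alkynes, in rising order of the reaction energy in electronic energy between the separate, relaxed molecules of the two sides at ωB97M-V/def2-TZVP//B3LYP-D3(BJ)/def2-SVP in the gas phase: the methoxy member, -70.1 kcal/mol; the hydroxymethyl member, -69.0 kcal/mol; the ethyl member, -66.0 kcal/mol, and the methoxymethyl member, -65.8 kcal/mol, about the same; the trifluoromethyl member, -63.6 kcal/mol.

Does the reaction energy go along with the barrier here?

Among the five members, in every pair that differs in both, the lower barrier in electronic energy above the separated molecules at ωB97M-V/def2-TZVP//B3LYP-D3(BJ)/def2-SVP in the gas phase goes with the lower reaction energy between the separate, relaxed molecules of the two sides.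

Now the distances at the transition state. For the bond at the carbon that carries the varied group, in rising order of the length of N2-C1 at the transition state: the trifluoromethyl member, 2.19 Å; the methoxymethyl member, 2.25 Å, and the ethyl member, 2.27 Å, about the same; the hydroxymethyl member, 2.31 Å; the methoxy member, 2.51 Å. For the bond at the carbon that carries the methyl group, in rising order of the length of N7-C5 at the transition state: the methoxy member, 2.03 Å; the trifluoromethyl member, 2.13 Å, and the ethyl member, 2.14 Å, and the hydroxymethyl member, 2.14 Å, and the methoxymethyl member, 2.14 Å, about the same.

Does the N2-C1 distance go along with the barrier?

Among the five members, in every pair that differs in both, the lower barrier in electronic energy above the separated molecules at ωB97M-V/def2-TZVP//B3LYP-D3(BJ)/def2-SVP in the gas phase goes with the longer N2-C1 distance at the transition state.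

The next thing to ask is how far each bond has come in its order. The bond orders are of Wiberg's kind, in the IAO basis, at B3LYP-D3(BJ)/def2-SVP. The transition state is early in all five members. What do the members' own figures say? N2-C1 stands at 13% of its change in bond order at the transition state of the methoxy member, and N7-C5 stands at 29% of its change in bond order. Beside those figures stand the distances of this alkyne: N7-C5 at the transition state of the methoxy member, 2.03 Å, is shorter than N2-C1, 2.51 Å. Next, one of the members with a saturated carbon on C1: N2-C1 stands at 18% of its change in bond order at the transition state of the hydroxymethyl member, and N7-C5 stands at 25% of its change in bond order. What remains to check is the trifluoromethyl member. N2-C1 stands at 22% of its change in bond order at the transition state of the trifluoromethyl member, and N7-C5 stands at 24% of its change in bond order. N7-C5 and N2-C1 are about equally far along at the transition state of the trifluoromethyl member. In distances, N7-C5 at the transition state of the trifluoromethyl member, 2.13 Å, is shorter than N2-C1, 2.19 Å.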